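Which bonds have to be made and broken in `C[CH2:6]C.[H]/N=C/[N+:8]([C-:1]=C)=[CH2:4]>>[H]/N=C/[N:8]([C:1](=C)[CH:6](C)C)[CH3:4]`? In propane, C6 is the central carbon and carries H6, and C6-H6 breaks. C6-C1 forms, a new bond from that carbon to the formally negative C1 of the partner. C4-H6 forms as well, a new bond that takes H6 over to the methylene end at C4. C4-N8 drops to a single bond. Two bonds form and one breaks, and the formal charges on N8 and C1 are gone in the product `[H]/N=C/[N:8]([CH3:4])[C:1](=C)[CH:6](C)C`, where N8 carries the methyl group made from C4 and C1 carries the isopropyl group.

The saddle point of this step and the minima on both sides were optimised at B3LYP-D3(BJ)/def2-SVP. How high is the barrier on these structures, and how far does the number differ from level to level?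

Energies are given in electronic energy at B3LYP-D3(BJ)/def2-SVP in the gas phase, unless something else is named, and a barrier is counted from the separated molecules. For the level of the optimisation, the calculation finds a barrier in electronic energy above the separated molecules at B3LYP-D3(BJ)/def2-SVP in the gas phase that comes to 22.0 kcal/mol.

What comes out for these structures with the dispersion term left out? A single point at B3LYP/def2-SVP yields a barrier in electronic energy above the separated molecules at B3LYP/def2-SVP//B3LYP-D3(BJ)/def2-SVP in the gas phase that comes to 27.8 kcal/mol. And what is the dispersion term's own part in the barrier? At B3LYP-D3(BJ)/def2-SVP, in electronic energy, the D3(BJ) dispersion term lowers the barrier, counted from the separated molecules, by 5.8 kcal/mol.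

What does M06-2X/def2-TZVP give for the same saddle point and minima? This single point yields a barrier in electronic energy above the separated molecules at M06-2X/def2-TZVP//B3LYP-D3(BJ)/def2-SVP in the gas phase that comes to 26.7 kcal/mol. How far does that stand from the level of the optimisation? Set against B3LYP-D3(BJ)/def2-SVP, M06-2X/def2-TZVP//B3LYP-D3(BJ)/def2-SVP raises the barrier, counted from the separated molecules, by 4.7 kcal/mol, both in electronic energy in the gas phase.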